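The forecaster's first question on seeing the structures would be what leaves the bicycle and what stays behind. As drawn, the reaction is `FC(F)(F)O[C:7]1=[CH:5][C@@H:2]2O[C@H:4]1[CH:3]=[CH:8]2>>FC(F)(F)O[c:7]1[cH:5][cH:2]o[cH:4]1.[CH:8]#[CH:3]`.

In the reactant `FC(F)(F)O[C:7]1=[CH:5][C@H:2]2[CH:8]=[CH:3][C@@H:4]1O2` an oxygen bridges C2 and C4. One link between these two carbons runs through C5 and C7, which share a double bond, and C7 carries the trifluoromethoxy group. The other link runs through C3 and C8, which share a second double bond. The bonds C2-C8 and C4-C3 break. The ring of oxygen, C2, C5, C7 and C4 stays as the furan `FC(F)(F)Oc1ccoc1`, and C3 with C8 departs as `C#C`.

As drawn, from left to right, this step is a retro-Diels-Alder loss of an alkyne from a 7-oxanorbornadiene to a furan.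

What should the saddle point look like? The forecaster pictured both breaking bonds stretched to roughly the same extent at the transition state. It reasoned that the oxygen of the trifluoromethoxy group would donate into the developing ring system, and that the group's inductive pull would reduce that donation. The net effect on the two lengths should be small. C4-C3 might be slightly shorter than C2-C8 on account of its nearness to the substituent.

Where on the path should the saddle point sit, and how high should it stand? The forecaster reasoned that the furan ring would take shape only after much of the stretching. It judged that the step would not be strongly exothermic. A transition state near the middle of the path should follow from these two points. The forecaster argued that the bridging oxygen should weaken the adjacent bonds, and that the furan in the product should ease the loss of the alkyne. It concluded that the barrier should stay under that of an all-carbon analogue.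

How far do the two bonds stretch in the calculation? The optimised structures have C2-C8 at 1.56 Å at the reactant end of the path and C2-C8 at 2.19 Å at the transition state. The forecast of 2.22 Å for C2-C8 is 0.03 Å longer than the calculated value and counts as a hit. For the other breaking bond, the computed path has C4-C3 at 1.55 Å at the reactant end of the path and C4-C3 at 2.13 Å at the transition state. The forecast of 2.18 Å for C4-C3 is 0.05 Å longer than the calculated value and counts as a hit. C4-C3 at the transition state, 2.13 Å, is shorter than C2-C8, 2.19 Å.

How high is the climb? Barriers are counted from the minimum at the reactant end of the path; unless something else is named they are given in electronic energy, in the gas phase, at ωB97X-D/def2-TZVP//B3LYP-D3(BJ)/def2-SVP. The calculation gives a 42.5 kcal/mol barrier in electronic energy above the minimum at the reactant end of the path at ωB97X-D/def2-TZVP//B3LYP-D3(BJ)/def2-SVP in the gas phase. The blind forecast of 34.0 kcal/mol for the barrier in electronic energy above the minimum at the reactant end of the path at ωB97X-D/def2-TZVP//B3LYP-D3(BJ)/def2-SVP in the gas phase lies 8.5 kcal/mol under the calculated value.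

How far has the whole change come at the saddle point? The bond orders are of Wiberg's kind, in the IAO basis and the charges are IAO charges, at B3LYP-D3(BJ)/def2-SVP. The two breaking bonds stand at a C2-C8 bond order of 0.38 at the transition state and a C4-C3 bond order of 0.40. The departing unit has a C3-C8 bond order of 2.50. Around the ring of the furan, the calculation finds a C2-C5 bond order of 1.32, a C7-C4 bond order of 1.26 and a C5-C7 bond order of 1.49.

The two departing carbons carry charge as well. The computed values are C3 with a charge of -0.16 e at the reactant end of the path and C3 with a charge of -0.21 e at the transition state. The partner carbon has C8 with a charge of -0.15 e at the reactant end of the path and C8 with a charge of -0.22 e at the transition state.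

In terms of progress, C2-C8 has covered 61% of the way to its product bond order, and C4-C3 has covered 59% of the way to its product bond order. On average the two breaking bonds stand at 60% of their change in bond order. At the transition state, C2-C8 and C4-C3 are about equally far along, with a synchronicity of 0.98 at the transition state.

On the position of the saddle point along the path, the blind forecast that the transition state would be central does not hold: this is a late transition state.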